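The opening thought on seeing `C/[CH:5]=[CH:9]/[CH:2]=[CH:1]/Cl.C1COC(C[CH:7]=[O:4])O1>>C[C@@H:5]1[CH:9]=[CH:2][C@H:1](Cl)[O:4][C@H:7]1CC1OCCO1` went to the two ends of each molecule, and to which end would meet which. The step drawn here, read from left to right, is a hetero-Diels-Alder reaction of a diene with a heterodienophile. Here partner A is `C/[CH:5]=[CH:9]/[CH:2]=[CH:1]/Cl`, which bears C1, C2, C5 and C9, and partner B is `[O:4]=[CH:7]CC1OCCO1`, which bears O4 and C7. In the drawing C5 carries the methyl group, C1 carries the chlorine, and C7 is the aldehyde carbon with O4 on it. C5-C7 forms and C1-O4 forms, so a ring of six atoms closes. C9-C2 rises to a double bond, while C5-C9 drops to a single bond, C2-C1 drops to a single bond and C7-O4 drops to a single bond. The transition state in question is the exo one.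

The forecaster reasoned that C7 would be the electrophilic end of the aldehyde. The forecaster judged that the methyl group would push C5 to be the better nucleophile of the two ends of partner A, but was probably mistaken about the methyl, whose push usually favours the far end of a diene, here C1. The forecaster argued that the chlorine would make C1 the poorer nucleophile. The oxygen end of the aldehyde should be a reluctant partner in bond formation. The forecaster concluded that C5-C7 would be the shorter of the two forming bonds at the transition state. C1-O4 should be the longer one. The forecaster pictured a central transition state.

The height of the climb was the next question. The forecaster reasoned that neither partner would be strongly activated. A plain alkyl aldehyde without a catalyst should get no outside help, and a methyl and a chlorine should not raise the highest occupied orbital of partner A by much. The forecaster also argued that the aldehyde would pay for losing part of its strong pi bond. All of that should make for a hard climb on the electronic energy surface.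

Now to the calculation, where unless something else is named, an energy here is an electronic energy at ωB97X-D/def2-TZVP on geometries from B3LYP-D3(BJ)/def2-SVP in the gas phase and a barrier is counted from the separated molecules. The orbitals of the two molecules come up for a look at the start. Partner A offers the HOMO of partner A at -6.2 eV at B3LYP-D3(BJ)/def2-SVP. Partner B offers the LUMO of partner B at -0.8 eV at B3LYP-D3(BJ)/def2-SVP. The gap from the HOMO of partner A to the LUMO of partner B at B3LYP-D3(BJ)/def2-SVP, 5.4 eV, is smaller than the gap from the HOMO of partner B to the LUMO of partner A at B3LYP-D3(BJ)/def2-SVP, 6.0 eV.

Next comes the energy of the whole change. The drawn step carries a reaction energy that comes to -29.4 kcal/mol between the separate, relaxed molecules of the two sides, in electronic energy at ωB97X-D/def2-TZVP//B3LYP-D3(BJ)/def2-SVP in the gas phase. The path to the product has to clear a barrier that comes to 26.5 kcal/mol above the separated molecules, in electronic energy at ωB97X-D/def2-TZVP//B3LYP-D3(BJ)/def2-SVP in the gas phase. The blind forecast of 29.0 kcal/mol for the barrier in electronic energy above the separated molecules at ωB97X-D/def2-TZVP//B3LYP-D3(BJ)/def2-SVP in the gas phase proved 2.5 kcal/mol too high.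

Then the geometry of the saddle point, one forming bond at a time. The optimised structure has C5-C7 measuring 2.04 Å at the transition state. The forecast of 2.08 Å for C5-C7 proved 0.04 Å too long, which counts as a hit. The other forming bond comes in with C1-O4 measuring 2.00 Å. The forecast of 2.35 Å for C1-O4 proved 0.35 Å too long. For scale, the finished ring has C5-C7 measuring 1.53 Å at the product end of the path and C1-O4 measuring 1.37 Å.

Lengths are one way to read a saddle point, and bond orders and charges are another. For these, the charges are IAO charges and the bond orders are of Wiberg's kind, in the IAO basis, at B3LYP-D3(BJ)/def2-SVP. The two forming bonds appear with C5-C7 with a bond order of 0.49 at the transition state and C1-O4 with a bond order of 0.36. The bonds of the old carbon chain stand with C9-C2 with a bond order of 1.46, C5-C9 with a bond order of 1.36 and C2-C1 with a bond order of 1.39. The aldehyde's own bond stands with C7-O4 with a bond order of 1.40.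

Now the charges on the atoms that meet. The aldehyde carbon starts with a charge of 0.27 e on C7 at the reactant end of the path and reaches a charge of 0.14 e on C7 at the transition state. The oxygen shows a charge of -0.38 e on O4 at the reactant end of the path and then a charge of -0.46 e on O4 at the transition state. The chlorine-bearing carbon shows a charge of -0.13 e on C1 at the reactant end of the path and then a charge of -0.01 e on C1 at the transition state.

That leaves the question of how far along the path the saddle point sits. C5-C7 stands at 49% of its change in bond order, and C1-O4 stands at 34% of its change in bond order. On average the two forming bonds stand at 42% of their change in bond order. C5-C7 is further along than C1-O4 at the transition state. The blind forecast that the transition state would be central holds: the transition state is central.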